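A: In `C[Si:7](C)(C)[O:1]/[CH:6]=[CH:3]\[C:9](CC#N)=[O:2]>>C[Si:7](C)(C)[O:2]/[C:9](CC#N)=[CH:3]\[CH:6]=[O:1]` the new bond O2-Si7 forms and O1-Si7 breaks, and the silyl group ends up on the other oxygen.

B: What happens to the chain between the two oxygens?

A: Reading the two sides, C9-C3 rises to a double bond and C6-O1 rises to a double bond. O2-C9 drops to a single bond, and C3-C6 drops to a single bond. The methylene carrying the cyano group stays on C9 on both sides.

B: The atoms between the two ends are then C6, C3 and C9, with Si7 passing from O1 to O2. What do we call the step?

A: The step drawn here, read from left to right, is a 1,5-shift of a silyl group between the two oxygens of a silyl enol ether of a 1,3-dicarbonyl compound.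

B: Which structures does the calculation rest on?

A: The saddle point and the minima on both sides were optimised at B3LYP-D3(BJ)/def2-SVP. Every other level here is a single point on those geometries.

B: Then two things are open. What does going to PBE0-D3(BJ)/def2-TZVP do to the barrier, and what does going to ωB97X-D/def2-SVP do? And what height does each level give?

A: One convention covers what comes: barriers are counted from the reactant at its lowest located minimum; unless something else is named they are given in electronic energy, in the gas phase, at B3LYP-D3(BJ)/def2-SVP. Take the shifts level by level. Set against B3LYP-D3(BJ)/def2-SVP, PBE0-D3(BJ)/def2-TZVP//B3LYP-D3(BJ)/def2-SVP moves the barrier, counted from the reactant at its lowest located minimum, by 0.9 kcal/mol, which counts as about the same, both in electronic energy in the gas phase.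

B: And the other single-point level?

A: Set against B3LYP-D3(BJ)/def2-SVP, ωB97X-D/def2-SVP//B3LYP-D3(BJ)/def2-SVP moves the barrier, counted from the reactant at its lowest located minimum, by 0.4 kcal/mol, which counts as about the same, both in electronic energy in the gas phase.

B: Now the heights themselves, starting from the level of the geometry.

A: The silyl shift has a barrier of 14.2 kcal/mol in electronic energy above the reactant at its lowest located minimum at B3LYP-D3(BJ)/def2-SVP in the gas phase. Next comes a barrier of 15.1 kcal/mol in electronic energy above the reactant at its lowest located minimum at PBE0-D3(BJ)/def2-TZVP//B3LYP-D3(BJ)/def2-SVP in the gas phase. The third figure for the same saddle point is a barrier of 14.6 kcal/mol in electronic energy above the reactant at its lowest located minimum at ωB97X-D/def2-SVP//B3LYP-D3(BJ)/def2-SVP in the gas phase.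

B: What about the two ends of the step, `C[Si](C)(C)O/C=C\C(=O)CC#N` and `C[Si](C)(C)O/C(=C\C=O)CC#N`?

A: For these two, the calculation finds a reaction energy of 2.5 kcal/mol in electronic energy between the separate, relaxed molecules of the two sides at B3LYP-D3(BJ)/def2-SVP in the gas phase. Next comes a reaction energy of 4.2 kcal/mol in electronic energy between the separate, relaxed molecules of the two sides at PBE0-D3(BJ)/def2-TZVP//B3LYP-D3(BJ)/def2-SVP in the gas phase. The third figure for the pair is a reaction energy of 2.4 kcal/mol in electronic energy between the separate, relaxed molecules of the two sides at ωB97X-D/def2-SVP//B3LYP-D3(BJ)/def2-SVP in the gas phase.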